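Two bonds have to be made and one has to be broken in `CC[C:2]#[CH:1].C[S:5][OH:8]>>CC/[CH:2]=[CH:1]/[S@@:5](C)=[O:8]`: C2-H8 forms, C1-S5 forms and O8-H8 breaks. On the left, the alkyne has an ethyl group on C2 and a hydrogen on C1, and C2-C1 is drawn as a triple bond. Its partner has a methyl group on S5, S5 bonded to O8, and H8 on O8. On the right, C2 holds the ethyl group and the former H8, C1 holds S5, and C2-C1 is drawn as a double bond. The sulfur keeps its oxygen, drawn with a double bond in the product. As drawn, from left to right, this step is a syn addition of a sulfenic acid to an alkyne over five centres, giving the vinyl sulfoxide.

Anyone planning this step wants the barrier, and a barrier is always a barrier at some level. The saddle point and the minima on both sides were optimised at B3LYP-D3(BJ)/def2-SVP, and every other level named below is a single point on those geometries. What does going from the geometry's own level to each of the others do to the barrier? How high is the barrier at each level? And what is the reaction energy at each of them? Here the level is B3LYP-D3(BJ)/def2-SVP in the gas phase, energies are told in electronic energy and a barrier is measured from the separated molecules, save where something else is named.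

Take the shifts one level at a time. Set against B3LYP-D3(BJ)/def2-SVP, B3LYP/6-31G(d)//B3LYP-D3(BJ)/def2-SVP raises the barrier, counted from the separated molecules, by 5.3 kcal/mol; both barriers are in electronic energy in the gas phase. The next level has another functional on that same basis set: set against B3LYP-D3(BJ)/def2-SVP, M06-2X/6-31G(d)//B3LYP-D3(BJ)/def2-SVP raises the barrier, counted from the separated molecules, by 5.4 kcal/mol; both barriers are in electronic energy in the gas phase. Now the functional stays and the basis set changes: set against B3LYP-D3(BJ)/def2-SVP, M06-2X/6-311+G(d,p)//B3LYP-D3(BJ)/def2-SVP raises the barrier, counted from the separated molecules, by 8.6 kcal/mol; both barriers are in electronic energy in the gas phase. The fourth single point puts a third functional on that basis set: set against B3LYP-D3(BJ)/def2-SVP, ωB97X-D/6-311+G(d,p)//B3LYP-D3(BJ)/def2-SVP raises the barrier, counted from the separated molecules, by 8.4 kcal/mol; both barriers are in electronic energy in the gas phase.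

Now the barriers themselves, for anyone who wants the figures to write down. The geometry's own level serves as the reference, with a barrier that comes to 10.9 kcal/mol in electronic energy above the separated molecules at B3LYP-D3(BJ)/def2-SVP in the gas phase. The single points then start with a barrier that comes to 16.2 kcal/mol in electronic energy above the separated molecules at B3LYP/6-31G(d)//B3LYP-D3(BJ)/def2-SVP in the gas phase. Next in the same order comes a barrier that comes to 16.3 kcal/mol in electronic energy above the separated molecules at M06-2X/6-31G(d)//B3LYP-D3(BJ)/def2-SVP in the gas phase. The third entry is a barrier that comes to 19.5 kcal/mol in electronic energy above the separated molecules at M06-2X/6-311+G(d,p)//B3LYP-D3(BJ)/def2-SVP in the gas phase. The fourth entry is a barrier that comes to 19.3 kcal/mol in electronic energy above the separated molecules at ωB97X-D/6-311+G(d,p)//B3LYP-D3(BJ)/def2-SVP in the gas phase.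

That leaves the two ends of the step, the alkyne and the acid on one side and the vinyl sulfoxide on the other. The reference here is a -25.5 kcal/mol reaction energy in electronic energy between the separate, relaxed molecules of the two sides at B3LYP-D3(BJ)/def2-SVP in the gas phase. The first two single points give a -24.9 kcal/mol reaction energy in electronic energy between the separate, relaxed molecules of the two sides at B3LYP/6-31G(d)//B3LYP-D3(BJ)/def2-SVP in the gas phase, and then a -25.5 kcal/mol reaction energy in electronic energy between the separate, relaxed molecules of the two sides at M06-2X/6-31G(d)//B3LYP-D3(BJ)/def2-SVP in the gas phase. The remaining two single points give a -19.5 kcal/mol reaction energy in electronic energy between the separate, relaxed molecules of the two sides at M06-2X/6-311+G(d,p)//B3LYP-D3(BJ)/def2-SVP in the gas phase, and then a -23.1 kcal/mol reaction energy in electronic energy between the separate, relaxed molecules of the two sides at ωB97X-D/6-311+G(d,p)//B3LYP-D3(BJ)/def2-SVP in the gas phase. Outside that comparison, ωB97M-V/def2-TZVP, which benchmarks usually find more accurate, gives this step a barrier of 16.5 kcal/mol and a reaction energy of -30.3 kcal/mol on the same geometries.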